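`CC[C:2](/[CH:3]=[N:7]/c1ccco1)=[N+:5]=[N-:9]`

N7-N9 is the one bond that has to be made, and the drawing marks none as broken outright: `CC[C:2](/[CH:3]=[N:7]/c1ccco1)=[N+:5]=[N-:9]>>CC[c:2]1[cH:3][n:7](-c2ccco2)[n:9][n:5]1`. As drawn, from left to right, this step is a ring closure of an alpha-diazoimine to a 1,2,3-triazole.

Take the left side atom by atom and trust nothing that is not drawn. C2 carries the ethyl group and is joined to C3 and to N5. N5 bears the formal positive charge and N9, at the end of the chain, the formal negative one. C3 carries one hydrogen and is doubly bonded to N7, and N7 carries the furan ring. So N9 and N7 are the two ends of a chain of five atoms: N9, N5, C2, C3, N7. Joining them closes a ring. On the right side that ring has five members, three of them nitrogen, and the furan ring and the ethyl group are still in place. C3-C2 is drawn single on the left, N7-C3, C2-N5 and N5-N9 double, and each of them lies in the new ring on the right.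

Numbers come next, and each needs its terms. Energies are given in electronic energy at B3LYP-D3(BJ)/def2-SVP in the gas phase and a barrier is counted from the minimum at the reactant end of the path, unless something else is named. Bond orders are Wiberg bond orders in the IAO basis and charges are IAO charges.

The atoms to watch are N7 and N9. How far apart are they, what bond order joins them, and what energy goes with that? The point at 1% of the stretch of the path in which the bonds change has an electronic energy at B3LYP-D3(BJ)/def2-SVP in the gas phase of 6.3 kcal/mol above the minimum at the reactant end of the path, with 2.59 Å for N7-N9 (bond order 0.13).

Where does the transition state lie on the way from N9 and N7 to the ring? The transition state is reached at 39% of the stretch of the path in which the bonds change. How high does the transition state for closing N7-N9 stand? The calculation gives a barrier of 8.8 kcal/mol above the minimum at the reactant end of the path, in electronic energy at B3LYP-D3(BJ)/def2-SVP in the gas phase. Beside it stands a barrier of 10.1 kcal/mol above the minimum at the reactant end of the path, in electronic energy at ωB97M-V/def2-TZVP//B3LYP-D3(BJ)/def2-SVP in the gas phase.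

How much of N7-N9 exists at that transition state, in bond order? At the transition state the forming bond stands at 27% of its change in bond order; under 40% counts as early and over 60% as late, so it is early; the per cent of the stretch measures something else, the place on the way. Where along the stretch does N7-N9 arrive at the middle of its change? N7-N9 reaches half of its change at 63% of the stretch of the path in which the bonds change. The path runs in one stage.

Back to N7-N9 once more: what length, bond order and energy does it show further along? The point at 77% of the stretch of the path in which the bonds change has an electronic energy at B3LYP-D3(BJ)/def2-SVP in the gas phase of 3.3 kcal/mol above the minimum at the reactant end of the path, with 1.70 Å for N7-N9 (bond order 0.84).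

From the point at 77% of that stretch the energy has 16.8 kcal/mol yet to fall to the minimum at the product end of the path. This step has a reaction energy of -13.5 kcal/mol between the minima at the two ends of the path, in electronic energy at B3LYP-D3(BJ)/def2-SVP in the gas phase.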